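Student: Someone forecast this step from the structures alone. How far off was that forecast, item by item?

Tutor: Let us begin with what the forecaster could see, and what not. The forecaster could see the structures, the bonds that change, the level and the medium, and it could see no number of the calculation. The step as drawn runs `C=[CH2:2].N=[C:7]=[O:4]>>[H]/N=[CH:7]/[O:4][CH:2]=C`. Partner A is `C=[CH2:2]`, which bears C2 and H2, and partner B is `N=[C:7]=[O:4]`, which bears O4 and C7. Read the labels with care. C2-H2 breaks, H2-C7 forms and C2-O4 forms, while C7-O4 drops to a single bond. C2 keeps its double bond to the other carbon, and the nitrogen stays doubly bonded to C7.

Now follow the forecaster's thoughts. The forecaster reasoned that a carbon-hydrogen bond on an alkene would be costly to break and that this alkene had no activating group to weaken it. It reasoned that neither partner carried a group that would polarise the step and ease the climb. The forecaster judged that the bonds lost and the bonds gained would roughly cancel in energy, so that the driving force would be limited. From these costs the forecaster guessed a figure for the barrier. The forecaster reasoned that a transfer with limited bias would pass through a central transition state. The forecaster pictured H2 roughly midway between C2 and C7, and it guessed a length for H2-C7 from that picture. C2-O4 should still be considerably longer at the saddle point than in the product, and the forecaster guessed a length for it too.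

Let us turn to the calculation, one item at a time. Before any energy, you need the convention: energies are given in electronic energy at M06-2X/def2-TZVP//B3LYP-D3(BJ)/def2-SVP in the gas phase, unless something else is named, and a barrier is counted from the separated molecules. For the course of the step, the path has a single stage. The height of the climb is the thing to ask next. The barrier in electronic energy above the separated molecules in the gas phase, always with the saddle point and the minima on both sides as optimised at B3LYP-D3(BJ)/def2-SVP, comes to 92.6 kcal/mol at B3LYP-D3(BJ)/def2-SVP, 96.9 kcal/mol at ωB97M-V/def2-TZVP and 98.1 kcal/mol at M06-2X/def2-TZVP. The blind forecast of 50.0 kcal/mol for the barrier in electronic energy above the separated molecules at M06-2X/def2-TZVP//B3LYP-D3(BJ)/def2-SVP in the gas phase was 48.1 kcal/mol too low.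

What goes into that climb? One part of the answer lies in what each molecule pays to take on its saddle-point shape. The electronic distortion energy of partner B at B3LYP-D3(BJ)/def2-SVP in the gas phase, 27.6 kcal/mol, is smaller than that of partner A, 37.2 kcal/mol. Once the two distorted partners face each other, the calculation has an electronic interaction energy of 27.9 kcal/mol between the two distorted partners at the transition state at B3LYP-D3(BJ)/def2-SVP in the gas phase.

Another angle comes from the frontier orbitals of the separate molecules. Partner A brings the HOMO of partner A at -7.5 eV at B3LYP-D3(BJ)/def2-SVP and the LUMO of partner A at 0.1 eV at B3LYP-D3(BJ)/def2-SVP. Partner B brings the HOMO of partner B at -8.3 eV at B3LYP-D3(BJ)/def2-SVP and the LUMO of partner B at 0.1 eV at B3LYP-D3(BJ)/def2-SVP. Across the two pairings, the gap from the HOMO of partner B to the LUMO of partner A at B3LYP-D3(BJ)/def2-SVP, 8.5 eV, is larger than the gap from the HOMO of partner A to the LUMO of partner B at B3LYP-D3(BJ)/def2-SVP, 7.7 eV.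

Now to the geometry. At the transition state the reacting atoms form a ring of four atoms, namely C2, H2, C7 and O4. Start with the bond that breaks, which comes with C2-H2 measuring 1.10 Å at the reactant end of the path and then C2-H2 measuring 1.42 Å at the transition state. Look next at the new bond from H2, which has H2-C7 measuring 1.11 Å at the product end of the path and, at the saddle point, H2-C7 measuring 1.32 Å at the transition state. The forecast of 1.45 Å for H2-C7 was 0.13 Å too long. The new bond from O4 is the remaining distance to check, with C2-O4 measuring 1.36 Å at the product end of the path and, at the saddle point, C2-O4 measuring 1.87 Å at the transition state. The forecast of 1.95 Å for C2-O4 was 0.08 Å too long, which counts as a hit.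

Lengths are one way to judge a bond, and electrons are another. Charges are IAO charges and bond orders are Wiberg bond orders in the IAO basis, at B3LYP-D3(BJ)/def2-SVP. Between the partners, partner A has given up 0.22 e of charge at the transition state, and partner B has taken up 0.22 e of charge at the transition state. On partner A, the calculation pairs C2 with a charge of -0.27 e at the reactant end of the path with C2 with a charge of 0.03 e at the transition state. The travelling atom has H2 with a charge of 0.14 e at the reactant end of the path and H2 with a charge of 0.07 e at the transition state. On partner B, the calculation pairs O4 with a charge of -0.35 e at the reactant end of the path with O4 with a charge of -0.42 e at the transition state. Its central carbon has C7 with a charge of 0.50 e at the reactant end of the path and C7 with a charge of 0.38 e at the transition state.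

Bond orders at the saddle point come next. The two new bonds have a bond order of 0.46 for H2-C7 and a bond order of 0.39 for C2-O4. The two old bonds have a bond order of 0.38 for C2-H2 and a bond order of 1.36 for C7-O4.

Now ask how far each bond has travelled from its start. H2-C7 stands at 51% of its change in bond order. C2-O4 stands at 37% of its change in bond order. C2-H2 stands at 60% of its change in bond order. C2-H2 is further along than C2-O4 at the transition state. Across the set, the three forming and breaking bonds have made 49% of their change in bond order on average at the transition state, and the step has a synchronicity of 0.88 at the transition state. The blind forecast that the transition state would be central holds: the saddle point is central.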